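`Cc1ccc(/[N:1]=[CH:8]/[C:5](C)=[N+:6]=[N-:7])cc1`

Para-tolyl on N1, one hydrogen on C8, a methyl group on C5: those are the groups at the reacting atoms in `Cc1ccc(/[N:1]=[CH:8]/[C:5](C)=[N+:6]=[N-:7])cc1>>Cc1ccc(-[n:1]2[cH:8][c:5](C)[n:6][n:7]2)cc1`. The step drawn here, read from left to right, is a ring closure of an alpha-diazoimine to a 1,2,3-triazole. Left side: an open chain on the tolyl ring, with N1 double-bonded to C8, C8 singly bonded to C5, C5 double-bonded to N6 and N6 double-bonded to N7. C5, N6 and N7 make up the diazo group, drawn with a formal plus on N6 and a formal minus on N7, and N7 is the terminal atom of the chain, carrying no substituent. Right side: a neutral triazole, a five-membered ring of three nitrogens and two carbons. The ring order is N1, N7, N6, C5, C8, back to N1. Both sides hold the same atoms, so the two molecules are isomers. One bond is new: N1-N7 forms, between the imine nitrogen and the end of the diazo group. None breaks as drawn. Both formal charges are gone on the right side. In a Kekulé drawing of the ring, N1-C8 and C5-N6 drop to single bonds and C8-C5 rises to a double bond. The comparison is of electronic energies in the gas phase; both levels are run on one set of geometries, from B3LYP-D3(BJ)/def2-SVP; a reaction energy is the difference between the minima at the two ends of the path. From B3LYP/def2-SVP to B3LYP-D3(BJ)/def2-SVP this step's reaction energy goes from -20.6 kcal/mol to -21.5 kcal/mol; the shift is -0.9 kcal/mol. In this class, with 38 steps counted, the shift has its median at -0.9 kcal/mol; -1.2 kcal/mol to -0.9 kcal/mol holds eight of ten; this step, one of those counted, lies at the upper end of that span. Given a further step of the class, the class's rule gives its reaction energy at B3LYP-D3(BJ)/def2-SVP as the one at B3LYP/def2-SVP less 0.9 kcal/mol, with a margin of 0.3 kcal/mol, as far as that span reaches from the median; that margin is on the change of level alone. Worked on this step, -20.6 kcal/mol less 0.9 kcal/mol makes -21.5 kcal/mol: the value at B3LYP-D3(BJ)/def2-SVP, to the tenth.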